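At the reactant end of the path, before any bond has started to change, there is one molecule, `O=[C:8]1[CH2:4]/[C:9](=C/c2ccoc2)[O:2]1`. The reaction as drawn is `O=[C:8]1[CH2:4]/[C:9](=C/c2ccoc2)[O:2]1>>O=[C:8]=[O:2].C(c1ccoc1)=[C:9]=[CH2:4]`. As drawn, from left to right, this step is a loss of carbon dioxide from a 4-alkylidene beta-lactone to an allene.

The reactant holds a four-membered ring of three carbons and one oxygen. Going round that ring, C8 is joined to C4, C4 to C9, C9 to O2, and O2 back to C8. C8 is the carbonyl carbon of the lactone, and its carbonyl oxygen stands outside the ring, bound by a double bond. C4 is a methylene group between C8 and C9, with two hydrogens and no other substituent. O2 is the ring oxygen of the ester and carries no group. C9 bears no hydrogen: its third neighbour is an exocyclic alkene carbon, joined to it by a double bond. That alkene carbon carries one hydrogen and a furan ring, so the furan stands one atom away from C9. The furan is attached through a carbon that is not bonded to the furan oxygen.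

Two bonds of the lactone ring break, C4-C8 and O2-C9, and these two share no atom. The other two ring bonds stay in place and change their order: C4-C9 rises to a double bond, and C8-O2 rises to a double bond. With both breaking bonds gone, the ring atoms are left as two pairs, C8 with O2 and C4 with C9. The first pair keeps the carbonyl oxygen and departs as carbon dioxide, `O=[C:8]=[O:2]`, in which C8 has an oxygen on each side, each bound by a double bond. The second pair stays with the alkene carbon and the furan as the allene `C(c1ccoc1)=[C:9]=[CH2:4]`. In the allene, C9 is the central carbon, with a double bond on each side. C4 is the methylene end, still with its two hydrogens, and the other end carries the hydrogen and the furan ring. The furan is drawn alike on both sides of the reaction, and the lactone ring appears in neither product. One molecule thus becomes two.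

How far a bond has come means the share that it has made of its change in Wiberg bond order between the path's two ends; energies are electronic, at B3LYP-D3(BJ)/def2-SVP, in the gas phase, counted from the minimum at the reactant end of the path. The barrier comes to 46.7 kcal/mol, the reaction energy to -1.2 kcal/mol. The saddle point in numbers: C4-C8 1.79 Å (bond order 0.55) and O2-C9 2.16 Å (bond order 0.18). The 39 steps of its class, computed alike, have a median of 61% for how far the two breaking bonds have come at the saddle point, and eight of ten lie between 60% and 63%; here it is 62% on the mean: this step lies at the upper edge of that span, within a point of its end. Up to a reaction energy of -3.5 kcal/mol, their median, these steps make up the more downhill half, with saddle points at a median of 62%; the other half at 61%: within a point of each other: in this class the two halves do not part; this step is of the less downhill half. Beside two other classes computed alike, from the most downhill on, each with its median reaction energy and the median of how far the bonds have come at its saddle points: a 1,3-dipolar cycloaddition of a nitrile imine to a nitrile, 51 steps: -78.8 kcal/mol, 17%; a 1,3-dipolar cycloaddition of a diazo compound to a nitrile, 57 steps: -9.7 kcal/mol, 33%; this step's class, 39 steps: -3.5 kcal/mol, 61%. Over the steps of this step's class the bond in C4-C8's place is the further along at the saddle point in 0 of every 100, the one in O2-C9's place in 97; in 3 the two are level or no call can be made; in this step O2-C9 is the further along. In this step's class the bonds have come within 2 points of the class's median in eight of ten or more of the steps: so much to allow for on a next step of the class.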